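`COC(=O)[C:7](C)=[N+:1]=[N-:5].COC[N:3]=[CH2:9]`

Two bonds have to be made, C7-C9 and N5-N3, in `COC(=O)[C:7](C)=[N+:1]=[N-:5].COC[N:3]=[CH2:9]>>COC[N:3]1[N:5]=[N:1][C@:7](C)(C(=O)OC)[CH2:9]1`. C7 carries a methyl group and the ester group, C9 is the methylene end of the imine, N3 carries the methoxymethyl group, and N5 is the terminal nitrogen of the diazo group. No bond is drawn as broken outright, yet C7-N1 drops to a single bond and C9-N3 drops to a single bond. The product holds a ring of five atoms: N3, N5, N1, C7 and C9. As drawn, from left to right, this step is a 1,3-dipolar cycloaddition of a diazo compound to an imine.

Before any figure earns trust, what has to be known? How high does the saddle point stand above the two molecules? And which height is meant: what kind of energy, counted from where, at which level, in which medium? Each of these questions can give one and the same saddle point another number.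

The level is ωB97M-V/def2-TZVP//B3LYP-D3(BJ)/def2-SVP in the gas phase and the energies are given in electronic energy, unless something else is named; a barrier is counted from the separated molecules. On that footing the saddle point has a barrier of 19.0 kcal/mol in electronic energy above the separated molecules at ωB97M-V/def2-TZVP//B3LYP-D3(BJ)/def2-SVP in the gas phase. What happens once the vibrations of the molecules enter the count? The calculation has a barrier of 20.3 kcal/mol in electronic energy with zero-point energy above the separated molecules at ωB97M-V/def2-TZVP//B3LYP-D3(BJ)/def2-SVP in the gas phase. Next comes a barrier of 19.6 kcal/mol in enthalpy above the separated molecules at ωB97M-V/def2-TZVP//B3LYP-D3(BJ)/def2-SVP in the gas phase.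

What enters a rate constant is the height of the saddle point with the thermal and entropic terms at a given temperature counted in. How high is it here, and does its treatment count for anything? The harmonic treatment yields a barrier of 33.3 kcal/mol in free energy (harmonic, 1 atm) above the separated molecules at ωB97M-V/def2-TZVP//B3LYP-D3(BJ)/def2-SVP in the gas phase. A change of standard state yields a barrier of 31.5 kcal/mol in free energy (harmonic, 1 M) above the separated molecules at ωB97M-V/def2-TZVP//B3LYP-D3(BJ)/def2-SVP in the gas phase. What about the low modes? Their treatment brings a barrier of 34.2 kcal/mol in free energy (low modes after Grimme, 1 atm) above the separated molecules at ωB97M-V/def2-TZVP//B3LYP-D3(BJ)/def2-SVP in the gas phase. With the other standard state it brings a barrier of 32.3 kcal/mol in free energy (low modes after Grimme, 1 M) above the separated molecules at ωB97M-V/def2-TZVP//B3LYP-D3(BJ)/def2-SVP in the gas phase. Seen from the geometry's own level, going from electronic energy to free energy (low modes after Grimme, 1 M) at B3LYP-D3(BJ)/def2-SVP in the gas phase raises the barrier, counted from the separated molecules, by 13.3 kcal/mol.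

Does the electronic figure stay put under another method, with the structures left untouched? With the saddle point and the minima on both sides kept as optimised at B3LYP-D3(BJ)/def2-SVP, the barrier in electronic energy above the separated molecules in the gas phase comes to 16.4 kcal/mol at B3LYP-D3(BJ)/def2-SVP, 16.8 kcal/mol at M06-2X/6-31G(d), 21.5 kcal/mol at M06-2X/def2-TZVP, 18.5 kcal/mol at ωB97X-D/def2-SVP and 19.0 kcal/mol at ωB97M-V/def2-TZVP. What does each method do against the geometry's own level? To begin with, going from B3LYP-D3(BJ)/def2-SVP to M06-2X/6-31G(d)//B3LYP-D3(BJ)/def2-SVP, in electronic energy in the gas phase, moves the barrier, counted from the separated molecules, by 0.4 kcal/mol, which counts as about the same. Then, going from B3LYP-D3(BJ)/def2-SVP to M06-2X/def2-TZVP//B3LYP-D3(BJ)/def2-SVP, in electronic energy in the gas phase, raises the barrier, counted from the separated molecules, by 5.1 kcal/mol. And going from B3LYP-D3(BJ)/def2-SVP to ωB97X-D/def2-SVP//B3LYP-D3(BJ)/def2-SVP, in electronic energy in the gas phase, raises the barrier, counted from the separated molecules, by 2.1 kcal/mol.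

One question is left about the barrier: what happens with a continuum around the molecules? For the polar choice, going from the gas phase to a conductor-like polarizable continuum model of acetonitrile at B3LYP-D3(BJ)/def2-SVP, in electronic energy, moves the barrier, counted from the separated molecules, by 0.3 kcal/mol, which counts as about the same, while going from the gas phase to the SMD (solvation model based on density) continuum model of acetonitrile at B3LYP-D3(BJ)/def2-SVP, in electronic energy, lowers the barrier, counted from the separated molecules, by 1.7 kcal/mol. For the other choice, going from the gas phase to a conductor-like polarizable continuum model of toluene at B3LYP-D3(BJ)/def2-SVP, in electronic energy, moves the barrier, counted from the separated molecules, by 0.1 kcal/mol, which counts as about the same, while going from the gas phase to the SMD (solvation model based on density) continuum model of toluene at B3LYP-D3(BJ)/def2-SVP, in electronic energy, moves the barrier, counted from the separated molecules, by 0.9 kcal/mol, which counts as about the same.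

Where does the step lead? The geometry's own level reports a reaction energy in electronic energy between the minima at the two ends of the path at B3LYP-D3(BJ)/def2-SVP in the gas phase that comes to -12.2 kcal/mol. The step ends with a reaction energy in electronic energy between the minima at the two ends of the path at ωB97M-V/def2-TZVP//B3LYP-D3(BJ)/def2-SVP in the gas phase that comes to -18.3 kcal/mol.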